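We begin with the ring of six reacting atoms at the saddle point, and we need the step on the board to find them: `CO[c:1]1[cH:4][cH:7]o[cH:5]1.Fc1cc(F)cc([CH:8]=[O:2])c1>>CO[C:1]1=[CH:4][C@@H:7]2O[C@H:5]1[C@H:8](c1cc(F)cc(F)c1)[O:2]2`. Reading the labels round, that ring runs C5, C1, C4, C7, O2, C8. On the left we have a five-membered ring with one oxygen, and the methoxy group stands on C1. C5 and C7 are the two carbons bonded to the ring oxygen, and C4 lies between C1 and C7. The other molecule is an aldehyde: C8 carries a difluorophenyl ring and is doubly bonded to O2. Two bonds form, C5-C8 and C7-O2. C8-O2 drops to a single bond. C5-C1 drops to a single bond. C4-C7 drops to a single bond. C1-C4 rises to a double bond. The step drawn here, read from left to right, is a hetero-Diels-Alder reaction of a diene with a heterodienophile. The saddle point we are looking at is endo, and we located it, with the minima on both sides, at B3LYP-D3(BJ)/def2-SVP. Every other level we write up here is a single point on those structures.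

Three questions stand open. How high is the barrier at the level of the geometry? What does each further level give for the barrier and for the reaction energy? How far does each of those barriers lie from the first one?

Unless something else is named, an energy here is an electronic energy at B3LYP-D3(BJ)/def2-SVP in the gas phase and a barrier is counted from the separated molecules. We start where the structures were made, and the calculation gives a barrier of 15.5 kcal/mol at B3LYP-D3(BJ)/def2-SVP in the gas phase, in electronic energy, above the separated molecules. Between the two sides of the step it finds a reaction energy of 0.9 kcal/mol at B3LYP-D3(BJ)/def2-SVP in the gas phase, in electronic energy, between the separate, relaxed molecules of the two sides.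

Now we keep those structures and take a second basis set with the same functional, B3LYP-D3(BJ)/def2-TZVP. This single point yields a barrier of 19.1 kcal/mol at B3LYP-D3(BJ)/def2-TZVP//B3LYP-D3(BJ)/def2-SVP in the gas phase, in electronic energy, above the separated molecules. For the two sides of the step we write down a reaction energy of 5.1 kcal/mol at B3LYP-D3(BJ)/def2-TZVP//B3LYP-D3(BJ)/def2-SVP in the gas phase, in electronic energy, between the separate, relaxed molecules of the two sides. From B3LYP-D3(BJ)/def2-SVP to B3LYP-D3(BJ)/def2-TZVP//B3LYP-D3(BJ)/def2-SVP the barrier, counted from the separated molecules, rises by 3.6 kcal/mol; both barriers are in electronic energy in the gas phase.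

Then we change the functional and stay with that basis set, which brings us to ωB97M-V/def2-TZVP. Here the saddle point comes out with a barrier of 16.2 kcal/mol at ωB97M-V/def2-TZVP//B3LYP-D3(BJ)/def2-SVP in the gas phase, in electronic energy, above the separated molecules. Across the step the calculation has a reaction energy of -4.6 kcal/mol at ωB97M-V/def2-TZVP//B3LYP-D3(BJ)/def2-SVP in the gas phase, in electronic energy, between the separate, relaxed molecules of the two sides. From B3LYP-D3(BJ)/def2-SVP to ωB97M-V/def2-TZVP//B3LYP-D3(BJ)/def2-SVP the barrier, counted from the separated molecules, moves by 0.7 kcal/mol: the two values count as about the same; both barriers are in electronic energy in the gas phase.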